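How high is the barrier to turning the two aromatic rings of this compound past each other about the bond that joins them? The answer begins with the drawing: `COc1ccccc1N1CCN([CH2:1][c:5]2cc[cH:7][n:3]2-[c:6]2[cH:9]cc(Cl)c[c:10]2[Cl:8])CC1`. Reading from one end, a methoxy group sits on a benzene ring, and the neighbouring ring carbon bears a nitrogen of a piperazine ring. The far nitrogen of the piperazine carries a methylene, H1 is one of the hydrogens on that methylene, and the same carbon joins the pyrrole ring at C5. The pyrrole nitrogen N3 is bonded to C6 of a second benzene ring, and the carbon across that ring from C6 carries a chlorine. Bond N3-C6 is the moving part, with the pyrrole on one side of it and the chlorine-bearing benzene ring on the other. What happens here is a turn about the bond linking two aromatic rings, through the flat form. The piperazine and the methoxyphenyl group lie away from this bond, at the end of the methylene arm. Behind both energies and geometries stands a neural network potential, OrbMol v2. Attention now goes to what each ring carries. Next to the axis, C10 bears a chlorine, C9 bears a hydrogen, C5 bears a methylene carbon and C7 bears a hydrogen. The drawing leaves several questions open. Which atoms face each other when the two rings share one plane? In the flat form C5 lines up with C9, and C7 with C10. How far do the ring planes turn along the path? The angle between the two ring planes is about 75° before the turn, 2° at the transition state and about 75° after the turn. The dihedral angle C5-N3-C6-C10 is 180° at the saddle. Which atoms come nearest each other on the two edges? On the edge where C5 faces C9, the closest contact at the saddle point is H1···H9 at 1.93 Å. On the edge where C7 faces C10, the closest contact at the transition state is H7···Cl8 at 2.25 Å. Does the axis itself respond, and does the angle at C6? N3-C6 passes from 1.42 Å before the turn to 1.43 Å at the saddle point and to 1.42 Å after the turn. The angle N3-C6-C10 runs from 121° through 126° at the saddle to 121°. The potential approximates ωB97M-V with def2-TZVPD. How high, then, is the barrier? The measure is gas-phase electronic energy, from the starting form. The path crosses a saddle point 14.8 kcal/mol above the start. The path began from a single starting conformer. How does the end of the turn stand against its start? The end minus the start comes to 0.4 kcal/mol, and the two count as level. Only this passage was computed, not the one that brings C5 past C10.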